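How high is the barrier of this step, and how far does that number depend on the way it is computed?

Let us begin with the groups at the reacting atoms, in the reaction as drawn: `FC(F)(F)c1ccc([C:8]#[CH:9])cc1.Cl[B:6](Cl)[Cl:7]>>FC(F)(F)c1ccc(/[C:8](=[CH:9]/[B:6](Cl)Cl)[Cl:7])cc1`. The step drawn here, read from left to right, is a haloboration of an alkyne, boron and the halogen adding to one side over four centres.

The two alkyne carbons differ in what they carry. C8 bears a benzene ring, and that ring has a trifluoromethyl group para to C8. C9 is the terminal carbon and bears one hydrogen. The partner is boron trichloride: B6 carries three chlorine atoms and has no fourth neighbour, and one of those chlorines is labelled Cl7.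

Now take the bonds one at a time. Two bonds form and one breaks. C9-B6 forms, joining the terminal carbon to boron. C8-Cl7 forms, placing the labelled chlorine on the carbon that holds the benzene ring. B6-Cl7 breaks, taking that chlorine off boron. C9-C8 is drawn as a triple bond on the left and as a double bond on the right.

What is new in the product is an alkene: C8 now bears Cl7 and the benzene ring, C9 bears B6 and its hydrogen, and B6 keeps two chlorines. As drawn, Cl7 and B6 stand on the same side of the C9-C8 double bond.

Counted from the separated molecules: electronic energies, gas phase, geometries from B3LYP-D3(BJ)/def2-SVP throughout. The barrier of this step: 9.2 kcal/mol at B3LYP-D3(BJ)/def2-SVP; 12.0 kcal/mol at B3LYP-D3(BJ)/def2-TZVP; the move, +2.8 kcal/mol. Computed alike, 87 steps of its class show a median move of +4.1 kcal/mol; the middle eight tenths reach from +2.8 kcal/mol to +5.2 kcal/mol: this step lies at the lower edge of that span. To estimate the barrier at B3LYP-D3(BJ)/def2-TZVP of a next step computed alike, take its barrier at B3LYP-D3(BJ)/def2-SVP, add the median of the class and keep 1.3 kcal/mol as allowance; eight of ten or more of the counted steps lay inside. The bare distance between this step's two barriers is 2.8 kcal/mol; the median puts the sum at 13.3 kcal/mol, a distance of 1.3 kcal/mol: within the allowance. This step is itself among the 87 steps counted.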